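The bonds I care about are labelled in `CC(=O)c1ccc([N:7]2[CH2:8][CH2:2][C:4]2=O)cc1>>CC(=O)c1ccc([N:7]=[C:4]=O)cc1.[CH2:8]=[CH2:2]`. C2-C4 breaks and C8-N7 breaks. C2-C8 rises to a double bond, and N7-C4 rises to a double bond. As drawn, from left to right, this step is a [2+2] cycloreversion of a beta-lactam to an alkene and an isocyanate.

What I have on the page is a four-membered ring made of a nitrogen, a carbonyl carbon and two methylene carbons, with an aryl group on the nitrogen, and that aryl group carries an acetyl group. Looking at that ring, I want to know a few plain things. How high is the barrier to pulling it apart? From which point is that height taken? How far does the figure move when the same structures are handed to another method? And where does the step end up in energy?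

Terms first: barriers are counted from the reactant at its lowest located minimum; unless something else is named they are given in electronic energy, in the gas phase, at ωB97M-V/def2-TZVP//B3LYP-D3(BJ)/def2-SVP. On those terms, this step comes with a barrier of 60.8 kcal/mol in electronic energy above the reactant at its lowest located minimum at ωB97M-V/def2-TZVP//B3LYP-D3(BJ)/def2-SVP in the gas phase.

One molecule stands on the left of the arrow, so there are no two partners to hold apart or bring together. The path does have a minimum of its own at its reactant end, and a height can be read from there as well. From that point the calculation finds a barrier of 60.8 kcal/mol in electronic energy above the minimum at the reactant end of the path at ωB97M-V/def2-TZVP//B3LYP-D3(BJ)/def2-SVP in the gas phase.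

Now the method. The structures stay as they are, and only the energy is taken again. On the geometries optimised at B3LYP-D3(BJ)/def2-SVP, the saddle point's and those of the minima on both sides, the barrier in electronic energy above the reactant at its lowest located minimum in the gas phase comes to 58.5 kcal/mol at B3LYP-D3(BJ)/def2-SVP, 56.4 kcal/mol at B3LYP-D3(BJ)/6-31G(d), 61.0 kcal/mol at M06-2X/def2-TZVP, 67.7 kcal/mol at ωB97X-D/def2-SVP and 60.8 kcal/mol at ωB97M-V/def2-TZVP. Each of the other figures can also be set beside the first one in that row. Taking them in turn, going from B3LYP-D3(BJ)/def2-SVP to B3LYP-D3(BJ)/6-31G(d)//B3LYP-D3(BJ)/def2-SVP, in electronic energy in the gas phase, lowers the barrier, counted from the reactant at its lowest located minimum, by 2.1 kcal/mol. Next, going from B3LYP-D3(BJ)/def2-SVP to M06-2X/def2-TZVP//B3LYP-D3(BJ)/def2-SVP, in electronic energy in the gas phase, raises the barrier, counted from the reactant at its lowest located minimum, by 2.5 kcal/mol. And going from B3LYP-D3(BJ)/def2-SVP to ωB97X-D/def2-SVP//B3LYP-D3(BJ)/def2-SVP, in electronic energy in the gas phase, raises the barrier, counted from the reactant at its lowest located minimum, by 9.2 kcal/mol.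

Last, the far side of the step, where the flask contents are the isocyanate `CC(=O)c1ccc(N=C=O)cc1` and the alkene `C=C`. For this end of the story the calculation arrives at a reaction energy of 17.7 kcal/mol in electronic energy between the minima at the two ends of the path at B3LYP-D3(BJ)/def2-SVP in the gas phase. The second figure is a reaction energy of 18.5 kcal/mol in electronic energy between the minima at the two ends of the path at ωB97M-V/def2-TZVP//B3LYP-D3(BJ)/def2-SVP in the gas phase.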